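Let us put on the board what the forecaster could see, and what not. It had the two drawn structures, the list of bonds that change, and the method that we use; it had none of our numbers. The reactant is `C/[CH:5]=[C:4](/C)N[N:9](C)[CH:8]=O`, and the product is `C[C@H:5]([CH:8]=O)[C@@:4]1(C)N[N:9]1C`. Reading the drawings, we see a formyl group on N9, and a carbon-carbon double bond between C4 and C5 that carries a methyl group at each end. In the product the formyl carbon C8 sits on C5, and N9 is tied to C4 in a three-membered ring that holds both nitrogens. So the changes are these: C8-C5 forms, N9-C4 forms, and N9-C8 breaks. The double bond C4-C5 drops to a single bond. The reacting atoms C4, C5, C8 and N9 make up a ring of four atoms at the saddle point.

Now the reasoning from the drawings alone. The forecaster reasoned that C5 should be a sensible landing place for the formyl carbon, since the neighbouring amino nitrogen would push electrons into the alkene. It thought that the carbonyl oxygen could take up electron density while the formyl group leaves its nitrogen. Against that, the forecaster argued that a small ring with two nitrogens would be costly to close, and that the conjugation between alkene and hydrazine would be given up. The forecaster concluded that the barrier should be high. It expected the product to lie above the reactant, and so the forecaster pictured a saddle point that would look like the product. The forecaster assumed that the bond from nitrogen to the formyl carbon would be well stretched by then. It reasoned that ring closure should already have gone a long way, since closure and departure of the formyl group were thought to be coupled.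

We turn to the optimised saddle point and take the ring-closing bond as our starting question. The geometry has N9-C4 at 1.80 Å at the transition state, and the same bond ends as N9-C4 at 1.44 Å at the product end of the path. For this distance, the blind forecast of 1.85 Å for N9-C4 at the transition state was 0.05 Å too long, which counts as a hit. Next to it on the board is the bond that has to go. It starts as N9-C8 at 1.37 Å at the reactant end of the path, and we find N9-C8 at 1.55 Å at the transition state. The forecast of 2.05 Å for N9-C8 was 0.50 Å too long. The third corner of the four-membered arrangement is the new carbon-carbon contact, for which the structure shows C8-C5 at 1.88 Å.

Lengths are one way to ask how far things have come; bond orders are another. A word on definitions: bond orders are Wiberg bond orders in the IAO basis and charges are IAO charges, at B3LYP-D3(BJ)/def2-SVP. With that in hand, C8-C5 has made 57% of its change in bond order at the transition state, and N9-C4 has made 45% of its change in bond order. For the bond to the formyl carbon, N9-C8 has made 36% of its change in bond order. The old double bond is part of this too, and it shows a C4-C5 bond order of 1.21. If we ask for one figure over the lot, on average the three forming and breaking bonds stand at 46% of their change in bond order. On where that places the saddle point along the path, the blind forecast that the transition state would be late does not hold: the saddle point is central.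

What remains is the height of the climb. Our convention goes on the board beforehand: barriers are counted from the minimum at the reactant end of the path; unless something else is named they are given in electronic energy, in the gas phase, at ωB97M-V/def2-TZVP//B3LYP-D3(BJ)/def2-SVP. The two ends of the path are separated by a reaction energy of 19.3 kcal/mol in electronic energy between the minima at the two ends of the path at ωB97M-V/def2-TZVP//B3LYP-D3(BJ)/def2-SVP in the gas phase. We have three functionals on the same geometries, and we write two of them down for reference. One yields a barrier in electronic energy above the minimum at the reactant end of the path at B3LYP-D3(BJ)/def2-SVP in the gas phase that comes to 68.8 kcal/mol. Another yields a barrier in electronic energy above the minimum at the reactant end of the path at M06-2X/def2-TZVP//B3LYP-D3(BJ)/def2-SVP in the gas phase that comes to 67.3 kcal/mol. The one we count by returns a barrier in electronic energy above the minimum at the reactant end of the path at ωB97M-V/def2-TZVP//B3LYP-D3(BJ)/def2-SVP in the gas phase that comes to 65.7 kcal/mol. Regarding that height, the blind forecast of 54.0 kcal/mol for the barrier in electronic energy above the minimum at the reactant end of the path at ωB97M-V/def2-TZVP//B3LYP-D3(BJ)/def2-SVP in the gas phase was 11.7 kcal/mol too low.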